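Student: How close can one get to this cycloaddition's transition state from the drawn structures alone, and how high is the barrier?

Let us begin with what the forecaster could see. It had the two drawn reactants, the drawn product, the list of bonds that change, and the level and medium asked about. It had no energy, no distance and no bond order from the calculation. To fix names: partner A is `[CH2:2]=[CH:5]/[CH:8]=[CH:9]/Br`, which bears C2, C5, C8 and C9, and partner B is `N#C/[CH:3]=[CH:7]/Cl`, which bears C3 and C7. In the drawing, C9 carries the bromine and C2 is a plain methylene end. C3 carries the cyano group and C7 carries the chlorine. The product `N#C[C@@H:3]1[CH2:2][CH:5]=[CH:8][C@@H:9](Br)[C@H:7]1Cl` is a six-membered ring. C2-C3 and C9-C7 are the new bonds, and C5-C8 rises to a double bond, while C2-C5, C8-C9 and C3-C7 drop to single bonds.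

Now the reasoning. The forecaster reasoned that the cyano group pulls electron density out of the double bond of the nitrile-bearing alkene. It reasoned that this should make C7 the more electrophilic end. The forecaster therefore expected C9-C7 to be the tighter contact at the saddle point and C2-C3 the more open one. It thought the neighbouring halogens would damp this difference but would leave its direction unchanged. For the barrier, the forecaster started from what a plain diene with a partner of the acrylonitrile type should need. It expected the halogens and the exo arrangement to add some cost on top. The forecaster judged that both new bonds would still be long while the diene would have changed only in part, and it concluded that the transition state would be neither early nor late but central.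

Then the calculation, starting with geometry. The reacting atoms form a ring of six atoms in an exo arrangement, and the vibrational analysis shows a single imaginary frequency of 527i cm-1. The optimised saddle point has a C2-C3 distance of 2.30 Å at the transition state. For this bond, the forecast of 2.36 Å for C2-C3 is 0.06 Å longer than the calculated value and counts as a hit. The other contact appears with a C9-C7 distance of 2.18 Å. The forecast of 2.18 Å for C9-C7 is exactly the calculated value and counts as a hit.

Next comes the question of how far the bonding has moved. A word on definitions: bond orders are Wiberg bond orders in the IAO basis and charges are IAO charges, at B3LYP-D3(BJ)/def2-SVP. In these terms C2-C3 has made 34% of its change in bond order at the transition state, and C9-C7 has made 38% of its change in bond order. The calculation also finds that on average the two forming bonds stand at 36% of their change in bond order. On the position of the saddle point along the path, the blind forecast that the transition state would be central does not hold: the saddle point is early.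

Only now do we need an energy. The convention is this: what follows is electronic energy at ωB97M-V/def2-TZVP on geometries from B3LYP-D3(BJ)/def2-SVP in the gas phase wherever nothing else is named, with each barrier counted from the separated molecules. The climb comes out as a 20.0 kcal/mol barrier in electronic energy above the separated molecules at ωB97M-V/def2-TZVP//B3LYP-D3(BJ)/def2-SVP in the gas phase. As to that height, the blind forecast of 21.0 kcal/mol for the barrier in electronic energy above the separated molecules at ωB97M-V/def2-TZVP//B3LYP-D3(BJ)/def2-SVP in the gas phase lies 1.0 kcal/mol over the calculated value and counts as a hit.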